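Look at the drawing before any numbers. `CC/[CH:2]=[CH:3]/[CH2:1][O:6][C:4](C)=[CH2:7]` is an open chain with one oxygen in it. On one side of O6 stands C4, which carries a methyl group and is double-bonded to the bare methylene end C7. On the other side stands C1, a plain methylene, joined to C3, and C3 is double-bonded to C2, the carbon that bears the ethyl group. That double bond is drawn trans. This leaves two groups on the six reacting atoms: the methyl on C4 and the ethyl on C2.

Now count what has to change. C7-C2 forms and O6-C1 breaks. C4-O6 rises to a double bond, C1-C3 rises to a double bond, C7-C4 drops to a single bond and C3-C2 drops to a single bond. The full change is `CC/[CH:2]=[CH:3]/[CH2:1][O:6][C:4](C)=[CH2:7]>>CC[C@@H:2]([CH2:7][C:4](C)=[O:6])[CH:3]=[CH2:1]`, and it gives `[CH2:1]=[CH:3][C@@H:2](CC)[CH2:7][C:4](C)=[O:6]`, a ketone whose new stereocentre C2 carries the ethyl and a vinyl group.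

There is one set of bond changes and two ways to carry it out. In both, the reacting atoms form a ring of six atoms at the transition state: on one path that ring is a boat, on the other a chair. Both lead to the same product as drawn, stereocentre included.

The forecaster reasoned that nothing in this substrate would favour the boat. It argued that no ring and no large group would force the chain to fold. A boat should suffer eclipsing at the ends of the array, and the forecaster thought that the methyl on C4 and the ethyl on C2 would add to that penalty by pointing toward each other. The forecaster expected that the chair path would have the lower barrier, and it expected a clear gap between the two.

Unless something else is named, an energy here is an electronic energy at ωB97M-V/def2-TZVP on geometries from B3LYP-D3(BJ)/def2-SVP in the gas phase, and a barrier is counted from the reactant at its lowest located minimum. The blind forecast that the chair path would have the lower barrier holds: the barrier in electronic energy above the reactant at its lowest located minimum at ωB97M-V/def2-TZVP//B3LYP-D3(BJ)/def2-SVP in the gas phase on the chair path, 32.3 kcal/mol, is lower than that on the boat path, 35.7 kcal/mol. As for the size of the gap, the blind forecast of 5.5 kcal/mol for the gap by which the chair path would lie below the other, both barriers taken in electronic energy above the reactant at its lowest located minimum at ωB97M-V/def2-TZVP//B3LYP-D3(BJ)/def2-SVP in the gas phase, came out 2.1 kcal/mol too large.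

Side by side, the chair path is favoured over the boat path, of the paths computed, and the barrier in electronic energy above the reactant at its lowest located minimum at ωB97M-V/def2-TZVP//B3LYP-D3(BJ)/def2-SVP in the gas phase of the boat path lies 3.4 kcal/mol above that of the chair path. Both paths end at the same ketone, and the reaction energy in electronic energy between the separate, relaxed molecules of the two sides at ωB97M-V/def2-TZVP//B3LYP-D3(BJ)/def2-SVP in the gas phase on the chair path, -18.7 kcal/mol, and that on the boat path, -18.7 kcal/mol, are about the same. The method behind the geometries comes with its own pair of barriers: the barrier in electronic energy above the reactant at its lowest located minimum at B3LYP-D3(BJ)/def2-SVP in the gas phase on the chair path, 27.0 kcal/mol, is lower than that on the boat path, 29.6 kcal/mol.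

What do the two transition states look like? Each holds the same two bonds in the making and the breaking, C7-C2 and O6-C1, and those are the ones to measure. By bond order is meant the Wiberg bond order in the IAO basis, at B3LYP-D3(BJ)/def2-SVP. The transition state is central in both paths. Going by bond order, the mean share of their change in bond order that the two forming and breaking bonds have made at the chair transition state, 42%, and that at the boat transition state, 44%, are about the same.

Now the distances, with the chair structure to begin with. The chair structure has 2.34 Å for C7-C2 and 1.91 Å for O6-C1 at the chair transition state. At the chair transition state, O6-C1 is further along than C7-C2. Turning to the boat, the distances are 2.41 Å for C7-C2 and 1.97 Å for O6-C1 at the boat transition state, and O6-C1 is further along than C7-C2 at the boat transition state.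

How evenly do the two bonds change? The synchronicity at the chair transition state, 0.75, is larger than that at the boat transition state, 0.68.

Does the C7-C2 distance at the transition state go along with the barrier here?

In this pair the lower barrier in electronic energy above the reactant at its lowest located minimum at ωB97M-V/def2-TZVP//B3LYP-D3(BJ)/def2-SVP in the gas phase goes with the shorter C7-C2 distance at the transition state.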